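`CC(C)C1(C(C)C)C[C:8](=[O+:2][O-:3])C1`

The bonds that have to change, C8-O3 and C8-O2, are read off the labelled reaction `CC(C)C1(C(C)C)C[C:8](=[O+:2][O-:3])C1>>CC(C)C1(C(C)C)C[C:8]2(C1)[O:2][O:3]2`. As drawn, from left to right, this step is a closure of a carbonyl oxide to a dioxirane. The reactant is a cyclobutane ring that carries a carbonyl oxide at C8. C8 is doubly bonded to O2, which bears the formal positive charge, and O2 is singly bonded to the terminal O3, which bears the formal negative charge. C8 carries no hydrogen: its two remaining bonds go to the ring methylene carbons, and the ring carbon across from C8 bears two isopropyl groups. One bond has to be made, and as drawn none is broken outright. C8-O3 forms and C8-O2 drops to a single bond. The product is a neutral dioxirane: a new three-membered ring of C8, O2 and O3 shares C8 with the four-membered ring as a spiro atom, and C8 now bears two oxygens and two methylene carbons. The two barriers are taken from the reactant at its lowest located minimum; one level serves throughout, B3LYP-D3(BJ)/def2-SVP in the gas phase, for geometries and harmonic frequencies too; in this class one molecule passes through the saddle point. To the electronic barrier is added the change in zero-point energy, the energy that a molecule's vibrations keep even at absolute zero. The correction of -1.3 kcal/mol carries this step's electronic barrier, 20.0 kcal/mol, to the barrier with zero-point energy, 18.7 kcal/mol. Four in five of 32 counted steps of the class show a correction from -1.4 kcal/mol to -0.7 kcal/mol, median -0.9 kcal/mol; this step's correction lies inside that range. The class's lesson for a further step: electronic barrier less 0.9 kcal/mol for the barrier with zero-point energy; a margin of 0.5 kcal/mol covered at least four in five counted steps. Applied here the rule yields 19.1 kcal/mol, the calculation 18.7 kcal/mol; that leaves 0.4 kcal/mol, which is inside the margin.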